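Groups on and beside the reacting atoms, straight off the drawing: `C[Si](C)(C)O[C:7]1=[C:3](C)[CH2:9]O[CH2:8]1>>C[Si](C)(C)O[c:7]1[c:3](C)[cH:9]o[cH:8]1.[H][H]`. C8 and C9 are the ring carbons that give up H8 and H9, and neither carries a substituent of its own: each is a methylene carbon bonded to the ring oxygen. The groups sit on their neighbours. C7, bonded to C8, bears the trimethylsilyloxy group, attached through its oxygen. C3, bonded to C9, bears the methyl group. So the two reacting carbons look alike as drawn, and the difference between them lies one atom along: a silyloxy-bearing carbon beside C8, a methyl-bearing carbon beside C9.

The reactant, `CC1=C(O[Si](C)(C)C)COC1`, is a dihydrofuran: a ring of five members with one oxygen and one carbon-carbon double bond. The products are the furan `Cc1cocc1O[Si](C)(C)C` and dihydrogen, `[H][H]`. The step drawn here, read from left to right, is a loss of dihydrogen from a five-membered ring (a 1,4-elimination across the ring).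

Now the bonds, one at a time. H8-C8 breaks. C9-H9 breaks. H8-H9 forms, a new bond between the two departing hydrogens, and that pair leaves as the dihydrogen molecule. The two hydrogens start on different carbons: going round the ring from C8 to C9, the ring oxygen is the single atom between them one way, and C7 and C3 lie between them the other way.

The ring carbons answer to this. In the reactant the one double bond is C7-C3. On the way to the furan, C8-C7 rises to a double bond, C3-C9 rises to a double bond, and C7-C3 drops to a single bond. C8 and C9 each keep one hydrogen and stay bonded to the ring oxygen. The silyloxy group stays on C7 and the methyl group stays on C3. No bond of the ring breaks, and the five ring atoms of the reactant are the five ring atoms of the furan.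

Energies are electronic, at B3LYP-D3(BJ)/def2-SVP in the gas phase, counted from the minimum at the reactant end of the path; how far a bond has come means the share made of its change in Wiberg bond order between the path's two ends. 52.9 kcal/mol up to the saddle point, +15.3 kcal/mol from end to end of the path. The saddle point has H8-H9 at 1.06 Å (bond order 0.43), H8-C8 at 1.52 Å (bond order 0.45) and C9-H9 at 1.52 Å (bond order 0.46). The 189 steps of its class, computed alike, have a median of 47% for how far the three forming and breaking bonds have come at the saddle point, and eight of ten lie between 45% and 55%; here it is 48% on the mean: this step lies inside that span. These steps split at their median reaction energy, +10.5 kcal/mol: the less uphill half has its saddle points at a median of 45%, the other half at 48%: in this class the bonds have come less far at the saddle points of the less uphill steps; this step is of the more uphill half. Its class beside two others computed alike, in the order of their median reaction energies; each gives that median and the median of how far the bonds have come at the saddle points: 76 steps of the kind a diimide reduction of an alkyne: -89.2 kcal/mol, 16%; 66 steps of the kind a 1,3-dipolar cycloaddition of a diazo compound to an imine: -14.9 kcal/mol, 37%; this step's own class, 189 steps: +10.5 kcal/mol, 47%. Eight of ten or more of the steps of this step's class keep within 8 points of its median; allow for as much on a next step of the class; less far the less uphill that next step is.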